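`C[CH:9]=[O:6].C=[C:4]=[N:2]N`

The bonds to reckon with are C9-N2, O6-C4, C9-O6 and N2-C4, all of them in this reaction: `C[CH:9]=[O:6].C=[C:4]=[N:2]N>>C=[C:4]1[O:6][CH:9](C)[N:2]1N`. The class of this step gathers steps that start from two molecules, drawn from a public data set and recomputed at one level, in each of which, as here, a carbon-nitrogen bond forms, a carbon-oxygen bond forms, a carbon-nitrogen double bond becomes a single bond and a carbon-oxygen double bond becomes a single bond. The class takes in which changing bonds share an atom and leaves out all else in a structure; in size the members go up to 9 non-hydrogen atoms. One molecule is acetaldehyde, `C[CH:9]=[O:6]`: C9 is the aldehyde carbon, with a methyl group and a hydrogen on it, and O6 is its doubly bound oxygen. The other molecule, `C=[C:4]=[N:2]N`, is a ketenimine: C4 stands between a methylene end and N2, with a double bond to each, and N2 carries an amino group as its other substituent. Neither molecule has a ring or a formal charge. C9-N2 forms, and this new bond ties the aldehyde carbon to the ketenimine nitrogen. O6-C4 forms, and this new bond ties the aldehyde oxygen to the ketenimine carbon that carries the methylene end. C9-O6 drops to a single bond. N2-C4 drops to a single bond. At the saddle point, C9, N2, C4 and O6 make up a ring of four atoms. The product, `C=[C:4]1[O:6][CH:9](C)[N:2]1N`, is a four-membered ring in which C9 bears the methyl group and the hydrogen, N2 bears the amino group, C4 bears the methylene end through a double bond, and O6 links C4 to C9. The two barriers told here count from the separated molecules; in this class two molecules meet at the saddle point; all at B3LYP-D3(BJ)/def2-SVP, geometries and harmonic frequencies too, as ideal gases at 298.15 K and 1 atm each. A free energy of activation holds more than the electronic barrier: the changes in zero-point energy and thermal enthalpy, and the entropy change times minus the temperature. This step's barrier goes from 34.0 kcal/mol in electronic energy to 47.9 kcal/mol in free energy: by +13.9 kcal/mol. At the saddle point the two partners travel and tumble as one body; the free motion that is lost shows in the entropy term, +13.2 kcal/mol by itself. 46 steps counted for the class: a median correction of +14.1 kcal/mol, four in five between +12.8 kcal/mol and +15.1 kcal/mol; this step's correction lies inside that range. For a further step of the class: its electronic barrier plus 14.1 kcal/mol, margin 1.3 kcal/mol: enough in at least four of five counted steps. Tried on this step: 34.0 kcal/mol and 14.1 kcal/mol add up to 48.1 kcal/mol; the calculation gives 47.9 kcal/mol: 0.2 kcal/mol off, inside the margin.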